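`C/[N:6]=[N+:7](\C)[N-:4]C(=O)C(F)(F)F.C[CH:5]=[CH2:2]>>C[N:6]1[N:7](C)[N:4](C(=O)C(F)(F)F)[CH2:2][C@@H:5]1C`

`C/[N:6]=[N+:7](\C)[N-:4]C(=O)C(F)(F)F.CC(=O)O[CH:5]=[CH2:2]>>CC(=O)O[C@H:5]1[N:6](C)[N:7](C)[N:4](C(=O)C(F)(F)F)[CH2:2]1`

The pair shown is made of two reactions of a single class: from left to right as drawn, a 1,3-dipolar cycloaddition of an azimine to an alkene each time.

Both the methyl member and the acetoxy member have the same azimine on the left-hand side: a chain of three nitrogen atoms in which N6 is double-bonded to N7 and N7 is singly bonded to N4, with a formal positive charge on N7 and a formal negative charge on N4. N6 and N7 each carry a methyl group, and N4 carries a trifluoroacetyl group. Beside the azimine stands an alkene whose double bond joins C5 to C2, a methylene end. The right-hand side of each reaction is a single molecule with a saturated five-membered ring that runs N6, N7, N4, C2, C5 and closes back on N6; it has no formal charges. Two bonds are new: N6-C5 forms, and N4-C2 forms. N6-N7 drops to a single bond, and C5-C2 drops to a single bond. The one group that differs between the members stands on C5: a methyl group in the methyl member, and an acetoxy group, attached through its single-bonded oxygen atom, in the acetoxy member. On the left-hand side this group sits directly on C5, an alkene carbon and one of the atoms whose bonds change. On the right-hand side it sits on the same atom, now a ring carbon bonded to N6 and C2.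

Which member has the lower, that is the more negative, reaction energy is said only for differences above 1.0 kcal/mol; either member's reaction energy is a difference between the separate, relaxed molecules of the two sides: right-hand side less left-hand side; neither the kind of energy nor the medium changes: each number is an electronic reaction energy in the gas phase; structures are not part of the comparison: reactants and products are those optimised at B3LYP-D3(BJ)/def2-SVP for both levels.

The reaction energies at B3LYP/def2-SVP are -36.4 kcal/mol (the methyl member) and -39.5 kcal/mol (the acetoxy member): the acetoxy member is lower in reaction energy by 3.1 kcal/mol.

At B3LYP-D3(BJ)/def2-SVP the reaction energy of the methyl member is -44.8 kcal/mol and that of the acetoxy member -48.1 kcal/mol: the acetoxy member is lower in reaction energy by 3.3 kcal/mol.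

The acetoxy member's reaction energy less the methyl member's equals the energy of an exchange on paper, in which the acetoxy member's reaction runs forwards and the methyl member's backwards.

As the level changes, the methyl member's reaction energy shifts by -8.4 kcal/mol, the acetoxy member's by -8.6 kcal/mol; the difference between the two changes by 0.2 kcal/mol, from -3.1 kcal/mol to -3.3 kcal/mol.

Within the class (289 counted pairs from 214 reactions), the median shift of a reaction energy is 9.4 kcal/mol in size, the median change of a difference 0.5 kcal/mol; eight in ten differences change by 1.1 kcal/mol or less; ranking is possible at B3LYP/def2-SVP for 217 pairs: at B3LYP-D3(BJ)/def2-SVP the ranking comes out the same in 202, opposite in none, too close to call in 15; that count includes this pair.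

For a pair of the class that was not counted, estimate the difference at B3LYP-D3(BJ)/def2-SVP by the one at B3LYP/def2-SVP; eight times out of ten the two lie within 1.1 kcal/mol; the ranking is kept in 202 of 217 ranked pairs; one reaction energy alone shifts by 9.4 kcal/mol in the median, at least double the 0.5 kcal/mol of a difference; the counts compare one setting with the other and give no verdict on either level.

In this pair the difference changes by 0.2 kcal/mol, within the rule's 1.1 kcal/mol; the acetoxy member stays the lower member, at B3LYP/def2-SVP and at B3LYP-D3(BJ)/def2-SVP.

How often such an estimate holds was counted on some computed cases of the class; for further cases it may hold less often.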